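Notes to self on `C=[C:2]1[N:3](O)[C:7](=O)N[C:9]1(C)C>>C[C:9]1(C)N[C:7]1=O.C=[C:2]=[N:3]O`. The forecaster thought of a ring contraction as soon as it saw the structures. It pictured C9 shifting from one carbon to the other while the amide bond at the hydroxylated nitrogen is cleaved.

What the drawings show, read plainly. The reactant `C=[C:2]1[N:3](O)[C:7](=O)N[C:9]1(C)C` is a five-membered ring. C2 bears the exocyclic methylene group, N3 bears the hydroxyl group, C7 is the carbonyl carbon, and C9 bears two methyl groups. Between reactant and products, C9-C7 forms, C9-C2 breaks and N3-C7 breaks. That gives two molecules: the three-membered ring `C[C:9]1(C)N[C:7]1=O`, which keeps C9, the ring nitrogen and C7, and the cumulated fragment `C=[C:2]=[N:3]O`, which keeps C2 and N3. The four reacting atoms C2, N3, C7 and C9 form a ring of four at the saddle point.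

Now the forecaster's reasoning toward its guesses. The forecaster reasoned that the two methyl groups on C9 would stabilise positive character on the migrating carbon. It thought that the hydroxyl group on N3 would weaken the amide bond somewhat, so that its rupture should be eased. Even so, the forecaster judged that a three-membered lactam plus a cumulated heteroallene should be an energetic pair of products. The forecaster concluded that the products would lie above the reactant and that the transition state should therefore look like them. For the geometry it expected the new carbon-carbon bond to be largely formed, and it expected the amide bond to be stretched beyond its normal length. The forecaster expected the climb to be costly.

Geometry next. The calculation gives 1.88 Å for C9-C7 and 2.33 Å for C9-C2 and 2.22 Å for N3-C7 at the transition state. For the two bonds at C9, C9-C2 at the transition state, 2.33 Å, is longer than C9-C7, 1.88 Å.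

Before any bond orders, a note on what they mean here: the bond orders are of Wiberg's kind, in the IAO basis and the charges are IAO charges, at B3LYP-D3(BJ)/def2-SVP on the data set's geometries. The calculation puts a bond order of 0.39 for C9-C7 at the transition state, next to a bond order of 0.22 for C9-C2 and a bond order of 0.18 for N3-C7. For the fourth edge of the ring of four the calculation gives a bond order of 1.58 for N3-C2. On how far each has come: C9-C7 stands at 44% of its change in bond order, and C9-C2 stands at 76% of its change in bond order. For the amide bond, N3-C7 stands at 83% of its change in bond order. Comparing the new bond with each breaking one: C9-C2 is further along than C9-C7 at the transition state, and at the transition state, C9-C7 is less advanced than N3-C7. Averaged, the three forming and breaking bonds have made 68% of their change in bond order on average at the transition state, and the calculation gives a synchronicity of 0.82 at the transition state. Charges worth keeping: the calculation gives C7 with a charge of 0.50 e at the transition state and N3 with a charge of -0.19 e; the migrating carbon shows up as C9 with a charge of -0.01 e.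

Energies. Convention for these notes: energies are given in electronic energy at B3LYP-D3/TZVP in the gas phase, unless something else is named, and a barrier is counted from the reactant as the data set optimised it on its own. The energies are the RGD1 data set's own, at B3LYP-D3/TZVP; the set assigned the saddle point to this reaction with a trained classifier and reports no path followed from it at a DFT level; bond orders and charges are ours, at B3LYP-D3(BJ)/def2-SVP on the data set's geometries. The calculation gives a 119.4 kcal/mol barrier in electronic energy at B3LYP-D3/TZVP in the gas phase (above the reactant as the data set optimised it on its own). For the two sides it gives a reaction energy of 72.9 kcal/mol in electronic energy at B3LYP-D3/TZVP in the gas phase (between the molecules of the two sides, each as the data set optimised it on its own). For the back reaction it gives a reverse barrier of 46.5 kcal/mol in electronic energy at B3LYP-D3/TZVP in the gas phase (above the separate products, each as the data set optimised it on its own).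

Verdicts, item by item. On where the saddle point sits: the blind forecast that the transition state would be late holds: the transition state is late. On the new bond: the blind forecast of 2.05 Å for C9-C7 at the transition state came out 0.17 Å too long. On the amide bond: the forecast of 1.95 Å for N3-C7 came out 0.27 Å too short. On the height: the blind forecast of 52.0 kcal/mol for the barrier in electronic energy at B3LYP-D3/TZVP in the gas phase (above the reactant as the data set optimised it on its own) came out 67.4 kcal/mol too low.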